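How high is the barrier of this step, when one saddle point can be quoted as several numbers?

Let us begin with the drawing: `CC/[CH:5]=[N+:7](/C)[O-:3].CC[C:1](C)=[CH2:4]>>CC[C@@H:5]1[N:7](C)[O:3][CH2:4][C@@:1]1(C)CC`. On the left, C5 carries an ethyl group and one hydrogen and is double-bonded to N7. N7 carries a methyl group and a formal positive charge, and its neighbour O3 carries a formal negative charge. In the other molecule, C1 carries a methyl group and an ethyl group, while C4 is a plain methylene end. The new bonds C5-C1 and O3-C4 form, and a ring of five atoms closes. C5-N7 and C1-C4 each drop to a single bond.

As drawn, from left to right, this step is a 1,3-dipolar cycloaddition of a nitrone to an alkene.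

From the structures alone, what might one have said? The forecaster reasoned that plain alkyl groups on both partners would give a weak pairing and push the barrier up. The forecaster expected the new quaternary centre at C1 to add to the barrier. The forecaster reasoned that losing the charge separation of the nitrone should release a lot of energy. It also expected the weak nitrogen-oxygen single bond of the product to take some of that back.

Now we need a convention: energies are given in electronic energy at ωB97M-V/def2-TZVP//B3LYP-D3(BJ)/def2-SVP in the gas phase and a barrier is counted from the separated molecules, unless something else is named. On that footing, the calculation finds a barrier of 21.7 kcal/mol in electronic energy above the separated molecules at ωB97M-V/def2-TZVP//B3LYP-D3(BJ)/def2-SVP in the gas phase. The blind forecast of 19.5 kcal/mol for the barrier in electronic energy above the separated molecules at ωB97M-V/def2-TZVP//B3LYP-D3(BJ)/def2-SVP in the gas phase turned out 2.2 kcal/mol too low.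

Now let us walk through the kinds of energy. Zero-point energy is the energy of vibration that a molecule keeps even in its lowest state. With that term included, the step shows a barrier of 23.2 kcal/mol in electronic energy with zero-point energy above the separated molecules at ωB97M-V/def2-TZVP//B3LYP-D3(BJ)/def2-SVP in the gas phase. Enthalpy is the next kind, with a barrier of 22.5 kcal/mol in enthalpy above the separated molecules at ωB97M-V/def2-TZVP//B3LYP-D3(BJ)/def2-SVP in the gas phase. Free energy comes next, and its harmonic form brings a barrier of 36.6 kcal/mol in free energy (harmonic, 1 atm) above the separated molecules at ωB97M-V/def2-TZVP//B3LYP-D3(BJ)/def2-SVP in the gas phase. A separate treatment of the low modes brings a barrier of 37.0 kcal/mol in free energy (low modes after Grimme, 1 atm) above the separated molecules at ωB97M-V/def2-TZVP//B3LYP-D3(BJ)/def2-SVP in the gas phase. The standard state is the final choice, and the harmonic form there has a barrier of 34.7 kcal/mol in free energy (harmonic, 1 M) above the separated molecules at ωB97M-V/def2-TZVP//B3LYP-D3(BJ)/def2-SVP in the gas phase. With the low modes after Grimme, the same standard state has a barrier of 35.1 kcal/mol in free energy (low modes after Grimme, 1 M) above the separated molecules at ωB97M-V/def2-TZVP//B3LYP-D3(BJ)/def2-SVP in the gas phase.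

So far every count began at the separated molecules. The two partners can also meet first in a complex, and that minimum is a starting point of its own. Counted from it, the step has a barrier of 25.2 kcal/mol in electronic energy above the complex of the two partners at ωB97M-V/def2-TZVP//B3LYP-D3(BJ)/def2-SVP in the gas phase. The free energy from the same start gives a barrier of 29.9 kcal/mol in free energy (harmonic, 1 M) above the complex of the two partners at ωB97M-V/def2-TZVP//B3LYP-D3(BJ)/def2-SVP in the gas phase.

How far apart do the two zeros lie? Counted from the complex of the two partners the barrier in electronic energy at B3LYP-D3(BJ)/def2-SVP in the gas phase is 5.1 kcal/mol higher than counted from the separated molecules. Keep basis-set superposition in mind: with a double-zeta basis, partners that sit close use each other's basis functions, so the complex and the saddle point both come out a few kcal/mol too low relative to the separated molecules.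

That leaves the question of where the step leads. The path closes with a -24.6 kcal/mol reaction energy in electronic energy between the minima at the two ends of the path at ωB97M-V/def2-TZVP//B3LYP-D3(BJ)/def2-SVP in the gas phase. The same path has a -19.0 kcal/mol reaction energy in electronic energy between the minima at the two ends of the path at B3LYP-D3(BJ)/def2-SVP in the gas phase. The two sides show a -28.2 kcal/mol reaction energy in electronic energy between the separate, relaxed molecules of the two sides at ωB97M-V/def2-TZVP//B3LYP-D3(BJ)/def2-SVP in the gas phase. The blind forecast of -23.0 kcal/mol for the reaction energy in electronic energy between the separate, relaxed molecules of the two sides at ωB97M-V/def2-TZVP//B3LYP-D3(BJ)/def2-SVP in the gas phase turned out 5.2 kcal/mol too high.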